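In the open-chain reactant of `CO/[CH:3]=[CH:1]/CCC/[CH:6]=[C:2](\C(F)(F)F)[CH:4]=[CH2:7]>>CO[C@H:3]1[CH2:7][CH:4]=[C:2](C(F)(F)F)[C@H:6]2CCC[C@@H:1]21`, a methoxy group sits on C3 and a trifluoromethyl group sits on C2. As drawn, from left to right, this step is an intramolecular Diels-Alder reaction. C3 bears the methoxy oxygen and one hydrogen, and its double bond runs to C1, which bears one hydrogen and one end of a chain of three methylene groups. The other end of that chain stands on C6, which bears one hydrogen and is double-bonded to C2. C2 bears the trifluoromethyl group and is singly bonded to C4, and C4 bears one hydrogen and is double-bonded to the methylene end C7. The four carbons C6, C2, C4 and C7 make up the diene, with the trifluoromethyl group on its inner carbon C2 and the chain on its outer carbon C6. The two carbons C3 and C1 make up the dienophile, and the chain of three methylene groups links it to the diene within the one molecule. Two bonds form: C7-C3 joins the methylene end of the diene to the methoxy-bearing carbon, and C6-C1 joins the two carbons that carry the chain. In the same step C3-C1 drops to a single bond, C2-C6 drops to a single bond, C7-C4 drops to a single bond, and C4-C2 rises to a double bond. The product has a new six-membered carbocycle of C3, C7, C4, C2, C6 and C1, fused along C6-C1 to a new five-membered ring that contains the three methylene groups. Gas phase, electronic energies, barriers from the reactant at its lowest located minimum; the geometries come from B3LYP-D3(BJ)/def2-SVP. Between B3LYP/def2-SVP and B3LYP-D3(BJ)/def2-SVP this step's barrier moves by -4.8 kcal/mol: from 27.1 kcal/mol to 22.3 kcal/mol. In its class, 329 steps computed alike, the same change comes to -7.3 kcal/mol in the median and to between -9.0 kcal/mol and -4.6 kcal/mol in eight of ten: this step lies inside that span. The barrier at B3LYP/def2-SVP with the class's median added came within 2.7 kcal/mol of the barrier at B3LYP-D3(BJ)/def2-SVP in eight of ten or more of these steps: allow for as much on a next step of the class. Tried on this step: 19.8 kcal/mol expected, 22.3 kcal/mol found at B3LYP-D3(BJ)/def2-SVP: off by 2.5 kcal/mol, inside the allowance.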